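The forecaster could see the drawn structures, the bonds that change, the level and the medium, and it could see no number from the calculation. Its whole view was the drawing. The step as drawn is `C[C@H:8]1[CH:6]=[C:1](c2ccccc2Cl)[CH2:3][C:4]1=[O:9]>>C/[CH:8]=[CH:6]\[C:1](c1ccccc1Cl)=[CH2:3].[C-:4]#[O+:9]`. The step drawn here, read from left to right, is a cheletropic loss of carbon monoxide from a cyclic ketone to a diene.

Start with the reactant, `C[C@H:8]1[CH:6]=[C:1](c2ccccc2Cl)[CH2:3][C:4]1=[O:9]`. Its ring has five atoms. C4 is the carbonyl carbon and carries O9. On one side C4 is bonded to C3, a methylene. On the other side it is bonded to C8, a ring carbon with one hydrogen and the methyl group. C3 links C4 to C1, which carries the chlorophenyl group and has a double bond to C6. C6 closes the ring back to C8.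

The drawing says what has to happen. C8-C4 and C3-C4 both break in the same step, and C4 leaves with O9 as carbon monoxide. The four ring carbons left behind open into the diene `[CH2:3]=[C:1](/[CH:6]=[CH:8]\C)c1ccccc1Cl`. C8-C6 rises to a double bond, C1-C3 rises to a double bond, and C6-C1 drops to a single bond. In that diene C3 is the terminal methylene, and the methyl group and the chlorophenyl group stay where they were.

From these structures the forecaster judged the step to be thermally demanding. It reasoned that C4 would have to give up two strong bonds at once. It thought the diene would gain only conjugation in return. The forecaster argued that the payoff of the carbon monoxide triple bond would come only near the end of the path. It expected C8-C4 at the methyl-bearing carbon to stretch further than C3-C4 at the allylic methylene. Both bonds would have to lengthen a good deal before the diene could flatten. The forecaster concluded that the transition state would be late, since the bonds would be well along in breaking while the diene would still be far from flat.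

Now to the calculation, and to the first thing a chemist asks of a step like this: how high is the climb? What follows is electronic energy at ωB97X-D/def2-TZVP on geometries from B3LYP-D3(BJ)/def2-SVP in the gas phase wherever nothing else is named, with each barrier counted from the minimum at the reactant end of the path. The calculation puts the step at a 61.0 kcal/mol barrier in electronic energy above the minimum at the reactant end of the path at ωB97X-D/def2-TZVP//B3LYP-D3(BJ)/def2-SVP in the gas phase. The blind forecast of 60.0 kcal/mol for the barrier in electronic energy above the minimum at the reactant end of the path at ωB97X-D/def2-TZVP//B3LYP-D3(BJ)/def2-SVP in the gas phase was 1.0 kcal/mol too low, which counts as a hit. The step ends with a 27.4 kcal/mol reaction energy in electronic energy between the minima at the two ends of the path at ωB97X-D/def2-TZVP//B3LYP-D3(BJ)/def2-SVP in the gas phase.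

What does the top of that climb look like? The saddle point carries a single imaginary frequency of 499i cm-1. Of the stretching of the two breaking bonds in the imaginary mode, C8-C4 makes up 48%. The bond at the methyl-bearing carbon goes from C8-C4 at 1.54 Å at the reactant end of the path to C8-C4 at 2.12 Å at the transition state. The forecast of 2.30 Å for C8-C4 was 0.18 Å too long. The bond at the methylene end goes from C3-C4 at 1.53 Å at the reactant end of the path to C3-C4 at 2.14 Å at the transition state. The forecast of 2.10 Å for C3-C4 was 0.04 Å too short, which counts as a hit. C8-C4 at the transition state, 2.12 Å, and C3-C4, 2.14 Å, are about the same.

Lengths are one view of those bonds, and bond orders are another. By bond order is meant the Wiberg bond order in the IAO basis, by charge the IAO charge, at B3LYP-D3(BJ)/def2-SVP. The two breaking bonds stand at a C8-C4 bond order of 0.39 at the transition state and a C3-C4 bond order of 0.40. The departing carbonyl shows a C4-O9 bond order of 2.24. The four carbons of the coming diene show a C8-C6 bond order of 1.39, a C1-C3 bond order of 1.39 and a C6-C1 bond order of 1.39. The carbon that leaves goes from 0.39 e on C4 at the reactant end of the path to 0.19 e on C4 at the transition state.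

How far has the whole change come at the saddle point? Along the path the bonds change in one stage, and along the path C3-C4 and C8-C4 change together. The optimised structure has a synchronicity of 1.00 at the transition state. For the pair of breaking bonds, the two breaking bonds have made 59% of their change in bond order on average at the transition state. The blind forecast that the transition state would be late does not hold: the saddle point is central.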